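Question: for `C#C[C:5](C)=[O:6].[CH3:3][CH2:4][CH3:8]>>[CH2:3]=[CH2:4].C#C[C:5](C)([OH:6])[CH3:8]`, which bonds change, how does the saddle point look, and how high is the barrier?

The reacting atoms H3, C3, C4, C8, C5 and O6 make up a ring of six atoms at the transition state. Reading the drawn structures gives the bookkeeping. In the reactants, `[CH3:3][CH2:4][CH3:8]` holds H3 on C3 and the methyl carbon C8 on C4, while `C#C[C:5](C)=[O:6]` has the carbonyl carbon C5, which bears an ethynyl group and a methyl group. In the products, C3-H3 breaks and C4-C8 breaks, C8-C5 forms and H3-O6 forms. C4-C3 rises to a double bond, which gives `C=C`, and C5-O6 drops to a single bond, which gives the alcohol `C#CC(C)(C)O`.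

Bond orders (Wiberg, IAO basis) and IAO charges are ours, at B3LYP-D3(BJ)/def2-SVP on the geometries of the RGD1 data set. The saddle point and the energies are that set's own: electronic energies at B3LYP-D3/TZVP in the gas phase, each side as the set optimised it, each molecule on its own. The set assigned the saddle point to this reaction with a trained classifier, and it reports no path followed from it at a DFT level.

How long are the four forming and breaking bonds at the saddle point? The optimised structure has 2.33 Å for C8-C5 and 1.23 Å for H3-O6 and 2.33 Å for C4-C8 and 1.33 Å for C3-H3 at the transition state. How far has each come? For the two new bonds, C8-C5 stands at 39% of its change in bond order, and H3-O6 stands at 48% of its change in bond order. For the two bonds of propane that are given up, C4-C8 stands at 59% of its change in bond order, and C3-H3 stands at 55% of its change in bond order. The two bonds that only change their order show a C4-C3 bond order of 1.42 and a C5-O6 bond order of 1.36. Which side does the saddle point look like? Over the ring, on average the four forming and breaking bonds stand at 50% of their change in bond order, and this is a central transition state. How evenly do the changes go? The calculation finds a synchronicity of 0.91 at the transition state.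

Now the energies. The climb comes out as a barrier above the separate reactants that comes to 95.6 kcal/mol. Comparing the two sides yields an 18.9 kcal/mol reaction energy. The way back has a 76.8 kcal/mol reverse barrier above the separate products.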